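A: The step as drawn is `c1([c:6](c2c(cc1)OC(CC2)(C)C)[O-:4])C(/C=C/c1cnccc1)=O.[CH3:8][Cl:2]>>c1ccncc1/C=C/C(c1[c:6](c2CCC(Oc2cc1)(C)C)[O:4][CH3:8])=O.[Cl-:2]`. O4-C8 forms and C8-Cl2 breaks.

B: Do any other drawn bonds change?

A: Only those two. The carbonyl oxygen, the oxygen of the second ring and the ring nitrogen keep their bonds in the drawn product. What happens here is a displacement of halide from an alkyl halide by an aryloxide.

B: Where does the negative charge sit on each side?

A: It sits on O4 in the substrate and on Cl2 in the chloride product.

B: And what surrounds the reacting atoms?

A: O4 sits on C6 of the benzene ring. One ring neighbour of C6 bears the carbonyl group of the side chain, and the other is a fusion carbon shared with the second ring. C8 carries three hydrogens and Cl2, and no other group.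

B: How are O4, C8 and Cl2 arranged at the transition state?

A: The computed structure shows an angle O4-C8-Cl2 of 178° in the transition structure.

B: How long are the two reacting bonds in that structure, and what are they on the two sides of the step?

A: The saddle point shows lengths of 1.94 Å for O4-C8 and 2.30 Å for C8-Cl2 at the saddle point. Beside these stand C8-Cl2 at 1.80 Å at the reactant end and O4-C8 at 1.44 Å at the path's end.

B: Here Wiberg bond orders and charges come from GFN2-xTB. What are the bond orders of the two reacting bonds at the transition state?

A: That structure has O4-C8 with a bond order of 0.42 in the transition state and C8-Cl2 with a bond order of 0.45.

B: C6-O4 is drawn as a single bond on both sides. What does its bond order say?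

A: The computed structure gives C6-O4 with a bond order of 1.28.

B: Which of the two partners gives electrons, and which receives them?

A: The substrate has given up charge at the transition state, and the chloromethane has taken up charge at the transition state.

B: Then the energy. How large is the barrier?

A: For the energy, the zero is the complex of the two partners, in gas-phase electronic energy, unless noted. Coordinates and energies were obtained with OrbMol v2, a neural network potential. This step has a barrier of 20.8 kcal/mol. One initial conformer lies behind the barrier. The potential imitates ωB97M-V/def2-TZVPD.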